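In `FC(F)(F)[C:9]#[CH:6].CO[B:2](OC)[Cl:3]>>CO[B:2](OC)/[CH:6]=[C:9](/C(F)(F)F)[Cl:3]`, a trifluoromethyl group sits on C9, one carbon of the triple bond, and a hydrogen sits on C6, the terminal carbon of that bond. The other reactant is a boron chloride, in which B2 bears two methoxy groups as well as Cl3. The step drawn here, read from left to right, is a haloboration of an alkyne, boron and the halogen adding to one side over four centres.

The left side holds two molecules, the alkyne `[CH:6]#[C:9]C(F)(F)F` and the boron chloride `CO[B:2]([Cl:3])OC`; the right side holds one, `CO[B:2](/[CH:6]=[C:9](\[Cl:3])C(F)(F)F)OC`, an alkene with boron at one end and chlorine at the other. Two bonds are new on the product side. C6-B2 joins boron to the carbon that bears the hydrogen, and C9-Cl3 joins chlorine to the carbon that bears the trifluoromethyl group. One bond is gone: B2-Cl3, the link between the boron and the chlorine of the boron chloride. The triple bond C6-C9 of the alkyne is drawn as a double bond in the product. Across that double bond, the drawing places B2 and Cl3 cis to one another, with the trifluoromethyl group trans to B2.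

A reaction energy here is the product side's energy less the reactant side's, taken between the separate, relaxed molecules of the two sides; geometries, harmonic frequencies and energies are all computed at B3LYP-D3(BJ)/def2-SVP in the gas phase; throughout this class two molecules become one; each species counts as an ideal gas at 1 atm, 298.15 K; what is called the entropy term is minus the temperature times the change of entropy: plus where entropy is lost, minus where it is gained. This step's reaction energy is -23.4 kcal/mol in electronic energy and -8.6 kcal/mol in free energy: a correction of +14.8 kcal/mol. The entropy term alone comes to +12.5 kcal/mol: the product is one molecule where two moved and turned freely, and that motion is now vibration; zero-point energy and thermal enthalpy make up the other +2.3 kcal/mol of the correction. Leaving the class aside and counting all 30,148 computed steps in which two molecules become one, none larger than 28 non-hydrogen atoms, the corrections centre on a median of +18.1 kcal/mol, with four in five between +16.0 kcal/mol and +19.8 kcal/mol; for a step whose class is not counted, that gives the rule by the count of molecules: electronic reaction energy plus 18.1 kcal/mol, margin 2.1 kcal/mol. That margin comes from the classes counted, most of them cycloadditions, and does not hold for every class: many steps that join two molecules add only about 15 kcal/mol. +13.9 kcal/mol is the median correction of 87 counted steps of this one class; four in five of them lie from +12.8 kcal/mol to +15.1 kcal/mol; this step's own correction lies inside that range. The class's rule gives a further step's reaction energy in free energy as its electronic reaction energy plus 13.9 kcal/mol, and its margin is 1.2 kcal/mol (that range's widest reach from the median: at least four in five of the counted corrections are inside that margin); it is the correction's spread that the margin measures: how accurate the reaction energy is at this level is another matter. For this step the count of molecules alone leads to -5.3 kcal/mol, the calculation to -8.6 kcal/mol: a gap of 3.3 kcal/mol, outside the count's margin of 2.1 kcal/mol. The class's rule, worked likewise: -23.4 kcal/mol plus 13.9 kcal/mol gives -9.5 kcal/mol, and that lies 0.9 kcal/mol from the computed -8.6 kcal/mol, inside the class's margin of 1.2 kcal/mol; the nearer estimate is the class's.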